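`CC(C)(C)[C:3](=[CH2:1])[CH2:5][Se@@:4](C)=[O:8]`

Five atoms form the ring in which the bonds change: C1, C3, C5, Se4 and O8. The step as drawn is `CC(C)(C)[C:3](=[CH2:1])[CH2:5][Se@@:4](C)=[O:8]>>CC(C)(C)[C:3]([CH2:1][O:8][Se:4]C)=[CH2:5]`. The step drawn here, read from left to right, is a [2,3]-sigmatropic rearrangement of an allylic sulfoxide or selenoxide (the Mislow-Evans type).

On the left, Se4 carries a methyl group, the oxygen O8 on a double bond, and the methylene carbon C5. C5 is joined to C3, which bears a tert-butyl group and the double bond to the methylene end C1. Reading across the arrow, C1-O8 forms and C5-Se4 breaks. C3-C5 rises to a double bond, C1-C3 drops to a single bond, and Se4-O8 drops to a single bond.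

How long are the forming and breaking bonds at the saddle point, how far has each one changed, and where between the two ends does that point lie? The path starts with C5-Se4 measuring 2.06 Å at the reactant end of the path. The optimised saddle point has 2.13 Å for C1-O8 and 2.52 Å for C5-Se4 at the transition state. The path ends with C1-O8 measuring 1.43 Å at the product end of the path.

Bond orders are Wiberg bond orders in the IAO basis and charges are IAO charges, at B3LYP-D3(BJ)/def2-SVP. In these terms the saddle point has a C1-O8 bond order of 0.32 at the transition state and a C5-Se4 bond order of 0.41. C1-O8 has made 33% of its change in bond order, and C5-Se4 has made 48% of its change in bond order. The carbon frame of the ring shows a C1-C3 bond order of 1.49 and a C3-C5 bond order of 1.40. The two forming and breaking bonds have made 40% of their change in bond order on average, and the transition state is central.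

What happens to selenium as it lets go of C5? The computed charges are a charge of 1.06 e on Se4 at the reactant end of the path and a charge of 0.74 e on Se4 at the transition state. For the oxygen, the pair is a charge of -0.87 e on O8 at the reactant end of the path and a charge of -0.72 e on O8 at the transition state.

How high is the climb to this point, and where does the step end? What follows is enthalpy at B3LYP-D3(BJ)/def2-TZVP on geometries from B3LYP-D3(BJ)/def2-SVP in the gas phase wherever nothing else is named, with each barrier counted from the reactant at its lowest located minimum. The calculation gives a barrier in enthalpy above the reactant at its lowest located minimum at B3LYP-D3(BJ)/def2-TZVP//B3LYP-D3(BJ)/def2-SVP in the gas phase that comes to 10.3 kcal/mol. The end of the step comes with a -11.2 kcal/mol reaction energy in enthalpy between the separate, relaxed molecules of the two sides at B3LYP-D3(BJ)/def2-TZVP//B3LYP-D3(BJ)/def2-SVP in the gas phase.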